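The drawn structures come before anything else: `COc1c(OC)c(OC)cc(c1)N1[C@@H](c2ccc(cc2)SC)[C@@H]([CH:8]=[CH2:6])C1=O.c1c(F)ccc([C:1]#[N+:9][O-:5])c1>>c1cc(ccc1[C@@H]1N(c2cc(c(OC)c(OC)c2)OC)C(=O)[C@@H]1[C@H:8]1[O:5][N:9]=[C:1]([CH2:6]1)c1ccc(F)cc1)SC`. On the left, the substrate is built on a four-membered ring holding a carbonyl group and a nitrogen atom. That nitrogen bears a phenyl ring with three methoxy groups, and the ring carbon beside it bears a phenyl ring with a methylsulfanyl group. The ring carbon beside the carbonyl group bears the vinyl group, in which C8 is the inner carbon and C6 the terminal methylene. The fluorophenyl nitrile oxide carries its aryl ring on C1, and as drawn N9 is positive and O5 negative.

The reaction is a cycloaddition of a nitrile oxide to a terminal alkene.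

Which atoms become joined? In the product C6 is bonded to C1, and C8 is bonded to O5. C6-C8 drops to a single bond, and C1 and N9 are joined by a double bond. The product thus holds a new five-membered ring beside the intact four-membered one.

What might one expect from these structures? The forecaster was given the structures, the changing bonds, the method and the questions, and no number. The forecaster reasoned that the new bonds would form in one step. It expected C6-C1 to be the shorter contact at the transition state since C6 would be an open terminal carbon and C1 would have to bend away from linearity. It expected C8-O5 to be the longer contact since O5 would face the ring on C8.

How high should the barrier be? The forecaster judged the alkene unactivated and thought the fluorine would change the reactivity of the nitrile oxide very little. It reasoned that the large aromatic rings would give up part of their contact to reach the reacting orientation. It argued that this should add to the barrier. It concluded that distortion of the nitrile oxide would be the main cost.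

How much energy is at stake?

Behind the energies and geometries stands OrbMol v2 (a neural network potential). The potential imitates ωB97M-V with def2-TZVPD. A small network taught on related steps at the potential's target DFT level corrected both geometries and energies.

The measure is gas-phase electronic energy, from the partners' complex.

The overall balance stands at an energy of reaction of -45.0 kcal/mol between the path's two minima. The step itself shows a 19.7 kcal/mol barrier. The blind guess of 15.0 kcal/mol for the barrier came out 4.7 kcal/mol too low. The start is one located arrangement of the partners, in one conformer, which need not be the lowest.

What do charges and bonds look like at the transition state? The charges and the Wiberg bond orders were taken from GFN2-xTB. On the two partners, the substrate has given up electron density at the saddle point, and the fluorophenyl nitrile oxide has taken up electron density at the transition state.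

Among the reacting atoms, the old bonds show a C6-C8 bond order of 1.68 in the transition structure, a C1-N9 bond order of 2.06 and an N9-O5 bond order of 1.39. The new bonds show a C6-C1 bond order of 0.26 and a C8-O5 bond order of 0.18.

And the lengths of the new bonds? For scale, the finished bonds show C6-C1 measuring 1.50 Å at the product end and C8-O5 measuring 1.45 Å at the path's product end.

The new carbon-carbon contact shows a C6-C1 length of 2.19 Å in the transition structure. The forecast of 2.23 Å for C6-C1 turned out 0.04 Å too long.

The new carbon-oxygen contact shows C8-O5 at 2.29 Å at the saddle. The guess of 2.41 Å for C8-O5 proved 0.12 Å too long.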